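I begin with the drawing: `C[C:7](=O)[O:1]/[C:3](C)=[C:4](/CC#N)[C:9](C(F)(F)F)=[O:8]>>C[C:7](=O)[O:8]/[C:9](C(F)(F)F)=[C:4](/CC#N)[C:3](C)=[O:1]`. C7 is the acetyl carbon, and it sits on O1. O1 sits on C3, which also carries a methyl group. C3 is double-bonded to C4. C4 carries a cyanomethyl group and C9. C9 bears a trifluoromethyl group and the carbonyl oxygen O8.

As drawn, from left to right, this step is a 1,5-shift of an acyl group between the two oxygens of an enol ester of a 1,3-dicarbonyl compound.

I fix the changes now. O8-C7 forms. O1-C7 breaks. C3-O1 rises to a double bond, and C9-C4 rises to a double bond. O8-C9 drops to a single bond, and C4-C3 drops to a single bond.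

How high is the climb? I take the view from the structures alone. The forecaster pictured C7 bridging both oxygens in the transition state. With no catalyst present, the forecaster reasoned that all the bonds would have to reorganize in one concerted event. It reasoned that charge separation would build on C7 and on the two oxygens. From that the forecaster judged how high the barrier should be.

Where does the step end? The forecaster reasoned that C9 would be destabilized as a carbonyl carbon by its trifluoromethyl group. It reasoned that the product would convert that carbonyl into the enol ester and regain a more comfortable methyl ketone. It concluded that the product should lie below the reactant.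

Now I need an energy. Barriers are counted from the reactant at its lowest located minimum; unless something else is named they are given in electronic energy, in the gas phase, at ωB97M-V/def2-TZVP//B3LYP-D3(BJ)/def2-SVP. This saddle point carries a 14.5 kcal/mol barrier in electronic energy above the reactant at its lowest located minimum at ωB97M-V/def2-TZVP//B3LYP-D3(BJ)/def2-SVP in the gas phase. The blind forecast of 33.0 kcal/mol for the barrier in electronic energy above the reactant at its lowest located minimum at ωB97M-V/def2-TZVP//B3LYP-D3(BJ)/def2-SVP in the gas phase lies 18.5 kcal/mol over the calculated value.

I go through the kinds of energy in turn. Zero-point energy is the vibrational energy that a molecule keeps even in its lowest state. With that term I reach a 14.1 kcal/mol barrier in electronic energy with zero-point energy above the reactant at its lowest located minimum at ωB97M-V/def2-TZVP//B3LYP-D3(BJ)/def2-SVP in the gas phase. Enthalpy comes next, and I write down a 13.4 kcal/mol barrier in enthalpy above the reactant at its lowest located minimum at ωB97M-V/def2-TZVP//B3LYP-D3(BJ)/def2-SVP in the gas phase. Then I take the harmonic treatment, and the calculation has a 16.1 kcal/mol barrier in free energy (harmonic, 1 atm) above the reactant at its lowest located minimum at ωB97M-V/def2-TZVP//B3LYP-D3(BJ)/def2-SVP in the gas phase. Going from electronic energy to free energy (harmonic, 1 atm) at B3LYP-D3(BJ)/def2-SVP in the gas phase raises the barrier, counted from the reactant at its lowest located minimum, by 1.6 kcal/mol. I change the standard state, and there I find a 16.1 kcal/mol barrier in free energy (harmonic, 1 M) above the reactant at its lowest located minimum at ωB97M-V/def2-TZVP//B3LYP-D3(BJ)/def2-SVP in the gas phase. The low modes come up now, which brings a 15.1 kcal/mol barrier in free energy (low modes after Grimme, 1 atm) above the reactant at its lowest located minimum at ωB97M-V/def2-TZVP//B3LYP-D3(BJ)/def2-SVP in the gas phase. At the other standard state I get a 15.1 kcal/mol barrier in free energy (low modes after Grimme, 1 M) above the reactant at its lowest located minimum at ωB97M-V/def2-TZVP//B3LYP-D3(BJ)/def2-SVP in the gas phase.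

One question remains: where does the count start? The reactant end of the path is a starting point of its own. Counted from there, the saddle point has a 14.1 kcal/mol barrier in electronic energy above the minimum at the reactant end of the path at ωB97M-V/def2-TZVP//B3LYP-D3(BJ)/def2-SVP in the gas phase.

Now the destination. I get a 0.8 kcal/mol reaction energy in electronic energy between the minima at the two ends of the path at ωB97M-V/def2-TZVP//B3LYP-D3(BJ)/def2-SVP in the gas phase. I also note a 1.0 kcal/mol reaction energy in electronic energy between the minima at the two ends of the path at B3LYP-D3(BJ)/def2-SVP in the gas phase. The calculation finds a 1.2 kcal/mol reaction energy in electronic energy between the separate, relaxed molecules of the two sides at ωB97M-V/def2-TZVP//B3LYP-D3(BJ)/def2-SVP in the gas phase. The blind forecast of -5.0 kcal/mol for the reaction energy in electronic energy between the separate, relaxed molecules of the two sides at ωB97M-V/def2-TZVP//B3LYP-D3(BJ)/def2-SVP in the gas phase lies 6.2 kcal/mol under the calculated value.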